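The propyl member: `CCC[N+:8](=[CH2:2])[B-:1](F)(F)[CH2:4]/[CH:3]=[CH:9]/C>>CCC[N:8]([CH2:2][C@@H:9](C)[CH:3]=[CH2:4])[B:1](F)F`. The isopropyl member: `CC(C)[N+:8](=[CH2:2])[B-:1](F)(F)[CH2:4]/[CH:3]=[CH:9]/C>>CC(C)[N:8]([CH2:2][C@H:9](C)[CH:3]=[CH2:4])[B:1](F)F`.

One class holds both reactions shown: taken from left to right as drawn, either one is a transfer of the allyl group from boron to the imine carbon within the adduct of an allylborane with an imine, over a ring of six, giving an aminoborane.

The two left-hand sides differ in one group on N8: a propyl group in the propyl member, bonded through its end carbon, and an isopropyl group in the isopropyl member, bonded through its central carbon. Each left-hand side is one molecule, in which N8 carries a formal positive charge and B1 a formal negative charge. N8 is double-bonded to the methylene carbon C2 and single-bonded to B1. B1 bears two fluorines and the carbon C4. C4 is bonded to C3, and C3 is double-bonded to C9, which bears a methyl group. Each right-hand side is again one molecule, an aminoborane with no formal charges. For both members, the right-hand side has the new bond C9-C2, and C4-B1 is lost. C3-C4 rises to a double bond, while C9-C3 and N8-C2 each drop to a single bond. On both sides the changed group stands directly on N8, an atom whose bond to C2 changes. The attachment carbon of the group is one atom away from C2 and from B1.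

The level B3LYP-D3(BJ)/def2-SVP and the gas phase are common to the four reaction energies; the four numbers rest on the structures optimised at B3LYP-D3(BJ)/def2-SVP, on which the harmonic frequencies are computed at the same level; either member's reaction energy is a difference between the reactant and the product, each at its lowest located minimum: right-hand side less left-hand side; reaction energies are ranked with their signs, the more negative being the lower, and not ranked at 1.0 kcal/mol or less apart; free energy is meant at 298.15 K, with each molecule as an ideal gas at 1 atm. The reaction energies in electronic energy are -23.3 kcal/mol (the propyl member) and -22.3 kcal/mol (the isopropyl member): a difference of 1.0 kcal/mol, too close to call. In free energy the propyl member shows a reaction energy of -21.7 kcal/mol, the isopropyl member one of -20.4 kcal/mol, so that the propyl member lies 1.3 kcal/mol lower. The difference, the isopropyl member's reaction energy less the propyl member's, is what a formal exchange would cost or give: the isopropyl member's reaction forwards together with the propyl member's backwards. The shifts from electronic energy to free energy are +1.6 kcal/mol (the propyl member) and +1.9 kcal/mol (the isopropyl member): the difference goes from +1.0 kcal/mol to +1.3 kcal/mol, a change of 0.3 kcal/mol. The count for this class covers 182 pairs built from 134 reactions: one reaction energy shifts by 1.7 kcal/mol and a pair's difference by 0.5 kcal/mol (median sizes); in eight pairs out of ten the difference changes by 0.9 kcal/mol at most; a lower member is named in electronic energy in 102 pairs; in free energy that member stays lower in 87, gives way in none, and the call is too close in 15; this pair is one of the pairs counted for the class. Looking ahead to the next pair of this class, carry the difference in electronic energy over unchanged; eight times out of ten the difference in free energy lies within 0.9 kcal/mol of that; the lower member stays the lower in 87 of 102 pairs that can be ranked; one reaction energy alone shifts by 1.7 kcal/mol in the median, at least double the 0.5 kcal/mol of a difference; the counts compare one setting with the other and give no verdict on the harmonic treatment. The rule, applied to this pair, misses by 0.3 kcal/mol, within the 0.9 kcal/mol allowed; the call is too close in electronic energy; in free energy the lower reaction energy belongs to the propyl member.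

How often such an estimate holds was counted on some computed cases of the class; for further cases it may hold less often.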